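`CC(C)(C)[C:9]1=[C:7](C(F)(F)F)[C:4](=[O:5])[C:1](=[O:8])[O:3]1`

The first thought on seeing the drawing goes to C1 and its oxygen O8. The step as drawn is `CC(C)(C)[C:9]1=[C:7](C(F)(F)F)[C:4](=[O:5])[C:1](=[O:8])[O:3]1>>CC(C)(C)[C:9]([C:7](C(F)(F)F)=[C:4]=[O:5])=[O:3].[C-:1]#[O+:8]`. As drawn, from left to right, this step is a loss of carbon monoxide from a furan-2,3-dione to an alpha-oxoketene.

On the left stands a five-membered ring of O3, C1, C4, C7 and C9. C1 carries O8 and C4 carries O5, two carbonyl groups side by side. C7 bears the trifluoromethyl group and C9 bears the tert-butyl group. On the right, C1 and O8 stand alone as carbon monoxide. The four ring atoms left behind make an open chain, with O3 on C9 as a ketone oxygen and with C4 and O5 at the ketene end. Two bonds must break, O3-C1 and C1-C4, and both of them end at C1. In the chain, C4-C7 rises to a double bond, C7-C9 drops to a single bond and O3-C9 rises to a double bond, and in the departing fragment C1-O8 rises to a triple bond.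

The forecaster pictured a single act in which the ring throws out C1 and O8 by cutting both bonds to C1 at once. The forecaster reasoned that carbon monoxide should be a very good fragment to lose, and that entropy should favour the split. The forecaster inferred a figure for the barrier from these two points.

The two bonds to C1 should differ. The forecaster reasoned that a link between two carbonyl carbons should be weak, and that C1-C4 should be well stretched at the transition state. The forecaster argued that repulsion between the neighbouring carbonyl dipoles should lengthen that link further. The forecaster thought of O3-C1 as an ester-type bond with some lone-pair donation into the carbonyl, and it expected that bond to be only moderately stretched.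

The forecaster assumed a product side lying downhill, with both bonds only partly broken when the ring pi system began to relax. The forecaster reasoned that the transition state should stand near the middle of the path.

Now the calculation, beginning with the height of the climb. Barriers are counted from the reactant at its lowest located minimum; unless something else is named they are given in free energy (harmonic, 1 atm), in the gas phase, at ωB97M-V/def2-TZVP//B3LYP-D3(BJ)/def2-SVP. The computed climb is a 28.4 kcal/mol barrier in free energy (harmonic, 1 atm) above the reactant at its lowest located minimum at ωB97M-V/def2-TZVP//B3LYP-D3(BJ)/def2-SVP in the gas phase. The blind forecast of 31.0 kcal/mol for the barrier in free energy (harmonic, 1 atm) above the reactant at its lowest located minimum at ωB97M-V/def2-TZVP//B3LYP-D3(BJ)/def2-SVP in the gas phase was 2.6 kcal/mol too high. The step as a whole carries a -2.7 kcal/mol reaction energy in free energy (harmonic, 1 atm) between the separate, relaxed molecules of the two sides at ωB97M-V/def2-TZVP//B3LYP-D3(BJ)/def2-SVP in the gas phase. In the calculation, the path runs in one stage.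

Now the ring, starting with the carbon-oxygen bond to C1. The optimised ring has an O3-C1 distance of 1.39 Å at the reactant end of the path, and the saddle point has an O3-C1 distance of 2.11 Å at the transition state. The forecast of 1.80 Å for O3-C1 was 0.31 Å too short.

The carbon-carbon bond to C1 comes next. The computed structures give a C1-C4 distance of 1.55 Å at the reactant end of the path and then a C1-C4 distance of 2.15 Å at the transition state. The forecast of 2.05 Å for C1-C4 was 0.10 Å too short, which counts as a hit.

How far have the bonds come by that point? The bond orders are of Wiberg's kind, in the IAO basis and the charges are IAO charges, at B3LYP-D3(BJ)/def2-SVP. The two breaking bonds show a bond order of 0.20 for O3-C1 at the transition state and a bond order of 0.30 for C1-C4. The departing fragment and the ketene end have a bond order of 2.42 for C1-O8, a bond order of 2.02 for C4-O5 and a bond order of 1.42 for C4-C7. The ketone end of the chain has a bond order of 1.67 for O3-C9 and a bond order of 1.12 for C7-C9. For the leaving carbon the calculation has C1 with a charge of 0.47 e at the reactant end of the path and C1 with a charge of 0.25 e at the transition state.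

Now the distance covered along the path. O3-C1 has covered 80% of the way to its product bond order, and C1-C4 has covered 65% of the way to its product bond order. On average the two breaking bonds stand at 72% of their change in bond order, with a synchronicity of 0.90 at the transition state. The blind forecast that the transition state would be central does not hold: the transition state is late.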